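`CC(C)[C:3](C(C)C)=[CH:2][CH2:8][N:7]=[N+:6]=[N-:4]`

Which bonds have to be made and broken? Find N4-C3 and N7-C8 in this drawing: `CC(C)[C:3](C(C)C)=[CH:2][CH2:8][N:7]=[N+:6]=[N-:4]>>CC(C)[C:3](C(C)C)([CH:2]=[CH2:8])[N:4]=[N+:6]=[N-:7]`. As drawn, from left to right, this step is a [3,3]-sigmatropic shift of an allylic azide (Winstein rearrangement).

What is the molecule on the left? It is an open chain: C3 carries two isopropyl groups and a double bond to C2, C2 carries one hydrogen and is joined to C8, and C8 carries two hydrogens and the azide through N7. In that azide, N7 is bonded to C8, N6 is the middle nitrogen with the formal positive charge, and N4 is the free end with the formal negative charge. And on the right? The product is again an open-chain azide, and now C3 is bonded to four groups: the two isopropyl groups, N4 of the azide, and C2. N4-C3 is the new bond, and N7-C8 is gone. C2-C3 drops to a single bond and C8-C2 rises to a double bond, which leaves C8 as a methylene end with its two hydrogens. Where is the formal negative charge on this side? It stands on N7, now the free end, with the positive charge on N6.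

A reaction energy is the difference between the reactant and the product, each at its lowest located minimum; electronic energies in the gas phase are used throughout; only the level of the energy changes: the geometries are those of B3LYP-D3(BJ)/def2-SVP. The reaction energy of this step is 1.0 kcal/mol at B3LYP-D3(BJ)/def2-SVP, 0.0 kcal/mol at ωB97M-V/def2-TZVP; that is a shift of -1.0 kcal/mol. In this class, with 108 steps counted, the median shift is -1.6 kcal/mol, with eight of ten between -2.5 kcal/mol and -0.5 kcal/mol; among those counted, this step lies inside that span. As to a further step of the class, the reaction energy at ωB97M-V/def2-TZVP is estimated as the one at B3LYP-D3(BJ)/def2-SVP less 1.6 kcal/mol, usually to within 1.1 kcal/mol (how far the span above reaches from its median); what the margin covers is the shift's spread among the counted steps, not the error of either level. Applied to this step, the rule turns 1.0 kcal/mol into -0.6 kcal/mol (less 1.6 kcal/mol), against 0.0 kcal/mol at ωB97M-V/def2-TZVP; 0.6 kcal/mol apart, inside the margin.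

How often such an estimate holds was counted on some computed cases of the class; for further cases it may hold less often.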